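`Br[C:1]#[N+:4][O-:3].CC(=O)/[CH:5]=[CH:2]/C(C)C`

The structures as drawn carry a bromine atom on C1, an acetyl group on C5 and an isopropyl group on C2: `Br[C:1]#[N+:4][O-:3].CC(=O)/[CH:5]=[CH:2]/C(C)C>>CC(=O)[C@@H:5]1[C:1](Br)=[N:4][O:3][C@H:2]1C(C)C`. As drawn, from left to right, this step is a 1,3-dipolar cycloaddition of a nitrile oxide to an alkene. The left side holds two molecules. The first is a bromo nitrile oxide, in which C1 has a triple bond to N4; N4 bears a formal positive charge and is joined to O3, which bears a formal negative charge. The second is an open-chain ketone with a carbon-carbon double bond next to its carbonyl group. That double bond joins C5 and C2, each of which carries one hydrogen, and the acetyl and isopropyl groups stand trans across it. The right side holds one molecule, a dihydroisoxazole: a five-membered ring with the atoms in the order C1, N4, O3, C2, C5. Two bonds form, C1-C5 and O3-C2, and each links one molecule of the left side to the other. C5-C2 drops to a single bond. C1-N4, triple on the left, is double on the right, and the product carries no formal charges. In the product, C5 and C2 are stereocentres, each drawn with a defined configuration. One set of geometries, optimised at B3LYP-D3(BJ)/def2-SVP, serves both levels; all energies are electronic energies in the gas phase; reaction energies are differences between the separate, relaxed molecules of the two sides. At B3LYP-D3(BJ)/def2-SVP this step's reaction energy is -49.9 kcal/mol; at B3LYP-D3(BJ)/def2-TZVP it is -45.7 kcal/mol: the reaction energy shifts by +4.2 kcal/mol. For this class (1,539 counted steps), the median shift is +4.4 kcal/mol, with eight of ten between +3.3 kcal/mol and +5.6 kcal/mol; among those counted, this step lies inside that span. With a further step of this class in hand, its reaction energy at B3LYP-D3(BJ)/def2-SVP plus 4.4 kcal/mol stands for the one at B3LYP-D3(BJ)/def2-TZVP, with a margin of 1.2 kcal/mol, that span's farthest reach from its median; that margin is on the change of level alone. For this step the rule yields -49.9 kcal/mol plus 4.4 kcal/mol, that is -45.5 kcal/mol; at B3LYP-D3(BJ)/def2-TZVP the calculation gives -45.7 kcal/mol; the difference, 0.2 kcal/mol, is inside the margin. This step's reaction energy is better taken from ωB97M-V/def2-TZVP, which on the same geometries gives -56.6 kcal/mol.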